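Let's begin with the ring of atoms in which the bonds change, and here is the step as drawn: `N[CH:2]1[O:5][CH2:1][CH2:9]1>>N[CH:2]=[CH2:9].[O:5]=[CH2:1]`. The steps classed with this one are steps that start from one molecule, taken from two public data sets and computed anew; they share one pattern of bonds with it: a carbon-carbon bond breaks, a carbon-oxygen bond breaks, a carbon-carbon single bond becomes a double bond and a carbon-oxygen single bond becomes a double bond. For the class it counts which bonds change and which of them share an atom, nothing else in the molecule; no member has more than 9 non-hydrogen atoms.

What do you have in front of you? The reactant `N[CH:2]1[O:5][CH2:1][CH2:9]1` is a single molecule with a ring of four atoms, running from C2 to O5, on to C1, on to C9 and back to C2. Three of those ring atoms are carbon and one is oxygen. What sits on them? C2 carries an amino group and one hydrogen. It is the ring carbon bonded to both nitrogen and oxygen. C1 and C9 are methylene carbons with two hydrogens each, and O5 has only its two ring bonds. Which bonds are lost? C1-C9 breaks and C2-O5 breaks, and those two share no atom. What is new on the product side? Two separate molecules stand there. In `[CH2:9]=[CH:2]N`, C2-C9 rises to a double bond, with the amino group and one hydrogen on C2 and two hydrogens on C9. In `[CH2:1]=[O:5]`, C1-O5 rises to a double bond, with two hydrogens on C1. At the saddle point, the reacting atoms form a ring of four atoms.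

The two barriers told here count from the minimum at the reactant end of the path; in this class one molecule passes through the saddle point; all at B3LYP-D3(BJ)/def2-SVP in the gas phase, the geometries and harmonic frequencies too. At absolute zero the vibrations still hold energy, the zero-point energy; its change up to the saddle point corrects the electronic barrier. For this step the calculation gives 42.8 kcal/mol in electronic energy and 39.9 kcal/mol with zero-point energy: its correction is -2.9 kcal/mol. The class is counted over 90 steps: their median correction is -3.1 kcal/mol, and four in five of them fall between -4.0 kcal/mol and -2.4 kcal/mol; the step told here lies inside that range. A margin of 0.9 kcal/mol around the electronic barrier less 3.1 kcal/mol took in at least four in five of these steps: keep it for a further step. Checked on this step itself: 39.7 kcal/mol from the rule, 39.9 kcal/mol from the calculation, a distance of 0.2 kcal/mol, inside the margin.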